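The azide is `COC[N:6]=[N+:1]=[N-:9]`. N6 carries the methoxymethyl group. N1 sits in the middle with the formal plus charge. N9 is the bare terminal nitrogen with the formal minus charge. The alkene is `C[C:2](C1OCCO1)=[CH2:4]`. C2 bears a methyl group and a five-membered ring with two oxygens. The ring carbon joined to C2 holds both oxygens. C4 is a plain methylene end with nothing on it but hydrogens.

That gives a fork. Each azide end can meet each alkene end, and I write both pairings down. One is `COC[N:6]=[N+:1]=[N-:9].C[C:2](C1OCCO1)=[CH2:4]>>COC[N:6]1[N:1]=[N:9][CH2:4][C@@:2]1(C)C1OCCO1`. Here N6-C2 forms and N9-C4 forms. The other is `COC[N:6]=[N+:1]=[N-:9].C[C:2](C1OCCO1)=[CH2:4]>>COC[N:6]1[N:1]=[N:9][C@:2](C)(C2OCCO2)[CH2:4]1`. Here N6-C4 forms and N9-C2 forms. Two bonds form on each path. In both products N6-N1 drops to a single bond and C2-C4 drops to a single bond. The new ring holds five atoms: N6, N1, N9 and the two alkene carbons. I commit to two names: the path with C2 at N6 and the path with C2 at N9.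

Now the forecast made from the structures alone. The forecaster reasoned that the chain on N6 would encumber that end of the azide. It argued that C2 at N6 would bring the largest groups of both partners to one forming bond. It reasoned that C2 at N9 would put the small methylene C4 at N6 and relieve that contact. The forecaster expected that the weak electronic preference of an alkyl azide would point the same way. The forecaster judged that the relief of that contact would outweigh the rest. The forecaster expected that the path placing the substituted carbon at the terminal nitrogen would have the lower barrier.

Unless something else is named, an energy here is an electronic energy at ωB97M-V/def2-TZVP on geometries from B3LYP-D3(BJ)/def2-SVP in the gas phase and a barrier is counted from the separated molecules. The blind forecast that the substituted carbon at terminal nitrogen path would have the lower barrier does not hold: the barrier in electronic energy above the separated molecules at ωB97M-V/def2-TZVP//B3LYP-D3(BJ)/def2-SVP in the gas phase on the substituted carbon at terminal nitrogen path, 18.6 kcal/mol, and that on the substituted carbon at substituted nitrogen path, 19.0 kcal/mol, are about the same.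

I pin down the gap next. The barrier in electronic energy above the separated molecules at ωB97M-V/def2-TZVP//B3LYP-D3(BJ)/def2-SVP in the gas phase of the substituted carbon at substituted nitrogen path and that of the substituted carbon at terminal nitrogen path lie 0.4 kcal/mol apart, which counts as about the same. The substituted carbon at terminal nitrogen path and the substituted carbon at substituted nitrogen path lie too close to name a winner.

I go to the transition states now. In each, the reacting atoms form a ring of five. Charges are IAO charges and bond orders are Wiberg bond orders in the IAO basis, at B3LYP-D3(BJ)/def2-SVP. I take the forming bonds one path at a time. N6-C2 has made 31% of its change in bond order at the transition state of the substituted carbon at substituted nitrogen path, and N9-C4 has made 40% of its change in bond order. N6-C4 has made 34% of its change in bond order at the transition state of the substituted carbon at terminal nitrogen path, and N9-C2 has made 33% of its change in bond order. The transition state is early in both paths.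

What separates the two saddle points? I start at the azide ends. The charge on N6 at the transition state of the substituted carbon at substituted nitrogen path, -0.25 e, is more negative than that at the transition state of the substituted carbon at terminal nitrogen path, -0.22 e. The charge on N9 at the transition state of the substituted carbon at terminal nitrogen path, -0.18 e, and that at the transition state of the substituted carbon at substituted nitrogen path, -0.16 e, are about the same. Then I move to the alkene carbons. One path shows C2 with a charge of 0.05 e at the transition state of the substituted carbon at substituted nitrogen path beside C4 with a charge of -0.30 e. The other shows C2 with a charge of 0.00 e at the transition state of the substituted carbon at terminal nitrogen path beside C4 with a charge of -0.24 e.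

I turn to the far side of each path. The two products are `COC[N:6]1[N:1]=[N:9][CH2:4][C@@:2]1(C)C1OCCO1` and `COC[N:6]1[CH2:4][C@@:2](C)(C2OCCO2)[N:9]=[N:1]1`. Each has C2 joined to four other carbons or nitrogens in its own way, and I compare their energies. The reaction energy in electronic energy between the separate, relaxed molecules of the two sides at ωB97M-V/def2-TZVP//B3LYP-D3(BJ)/def2-SVP in the gas phase on the substituted carbon at substituted nitrogen path, -34.9 kcal/mol, is higher than that on the substituted carbon at terminal nitrogen path, -36.3 kcal/mol.

One last look at the two barriers. The barrier in electronic energy above the separated molecules at B3LYP-D3(BJ)/def2-SVP in the gas phase on the substituted carbon at terminal nitrogen path, 11.7 kcal/mol, and that on the substituted carbon at substituted nitrogen path, 11.6 kcal/mol, are about the same.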